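Start with what hangs on the reacting atoms in `C[N+:8]([C-:5](c1ccoc1)[CH:1]=[CH2:4])=[CH2:2]>>C[N:8]1[C:5](c2ccoc2)=[CH:1][CH2:4][CH2:2]1`: N8 carries a methyl group, and C5 carries a furan ring, joined through a ring carbon that has no bond to the ring oxygen. The step drawn here, read from left to right, is a 1,5-electrocyclisation of a C-vinyl azomethine ylide. The molecule on the left is an open chain of five atoms, running C2, N8, C5, C1, C4, with a methylene end at each terminus. C2 is double-bonded to N8, C4 is double-bonded to C1, and C1 holds one hydrogen. As drawn, N8 bears a formal positive charge and C5 a formal negative charge. The molecule on the right is a neutral five-membered ring with one nitrogen, N8, in it. The new bond is C2-C4, which joins the two methylene ends and closes that ring. C5-C1 rises to a double bond, and this ring double bond stands right next to N8, with the furan ring on C5. N8-C2 drops to a single bond. C1-C4 drops to a single bond. No connection between two atoms is gone; what is gone are the two double bonds at the methylene ends. Reaction energies are differences between the reactant and the product, each at its lowest located minimum; the comparison is of electronic energies in the gas phase; both levels are run on one set of geometries, from B3LYP-D3(BJ)/def2-SVP. From B3LYP-D3(BJ)/def2-SVP to ωB97M-V/def2-TZVP this step's reaction energy goes from -38.4 kcal/mol to -46.4 kcal/mol: a shift of -8.0 kcal/mol. In this class, with 124 steps counted, the shift has a median of -6.4 kcal/mol, eight of ten from -8.1 kcal/mol to -3.9 kcal/mol; among those counted, this step lies inside that span. With a further step of this class in hand, the class's rule gives that step's reaction energy at ωB97M-V/def2-TZVP as the one at B3LYP-D3(BJ)/def2-SVP less 6.4 kcal/mol, usually to within 2.5 kcal/mol, that span's farthest reach from its median; that margin is on the change of level alone. On this step: -38.4 kcal/mol less 6.4 kcal/mol gives -44.8 kcal/mol; the value computed at ωB97M-V/def2-TZVP is -46.4 kcal/mol; the difference, 1.6 kcal/mol, is inside the margin.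

How often such an estimate holds was counted on some computed cases of the class; for further cases it may hold less often.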